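`C1C[N+:3]([O-:7])=[CH:8]C1.C/[CH:2]=[CH:9]/[N+](=O)[O-]>>C[C@H:2]1[O:7][N:3]2CCC[C@@H:8]2[C@@H:9]1[N+](=O)[O-]`

`C1C[N+:3]([O-:7])=[CH:8]C1.C/[CH:9]=[CH:2]/C>>C[C@@H:9]1[C@@H:8]2CCC[N:3]2[O:7][C@H:2]1C`

Taken from left to right as drawn, the one reaction is a 1,3-dipolar cycloaddition of a nitrone to an alkene and so is the other.

The nitro member and the methyl member start from one and the same cyclic nitrone, `C1C[N+:3]([O-:7])=[CH:8]C1`, a five-membered ring in which N3 carries O7 and is double-bonded to C8. Its partner on the left-hand side is an open-chain alkene with a double bond between C9 and C2 and a methyl group on C2: `C/[CH:2]=[CH:9]/[N+](=O)[O-]` in the nitro member, `C/[CH:9]=[CH:2]/C` in the methyl member. Each right-hand side is a single molecule, `C[C@H:2]1[O:7][N:3]2CCC[C@@H:8]2[C@@H:9]1[N+](=O)[O-]` for the nitro member and `C[C@H:9]1[C@H:2](C)[O:7][N:3]2CCC[C@@H:8]12` for the methyl member. It contains two fused five-membered rings, and the new ring consists of O7, N3, C8, C9 and C2. Two bonds form in each reaction, C8-C9 and O7-C2. C8-N3 drops to a single bond, and so does C9-C2. The formal charges on N3 and O7 are gone. The one group changed from one member to the other is the group on C9, a nitro group in the nitro member and a methyl group in the methyl member. It stands on C9 on both sides of each reaction, directly on an atom whose bonds change.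

Both reaction energies are defined alike: the difference between the separate, relaxed molecules of the two sides, with the left-hand side subtracted; a difference of 1.0 kcal/mol or less is too close to call; above that, the lower reaction energy is the more negative or less positive one; only the medium changes; the reaction energies stay electronic and at B3LYP-D3(BJ)/def2-SVP; in the solvent model no structure is relaxed again: reactants and products stand as optimised in the gas phase.

The nitro member's reaction energy in the gas phase amounts to -28.7 kcal/mol, the methyl member's to -28.3 kcal/mol, 0.4 kcal/mol from each other: no lower member is named.

For the reaction energy in a conductor-like polarizable continuum model of acetonitrile the calculation returns -23.2 kcal/mol for the nitro member and -25.2 kcal/mol for the methyl member; the difference comes to 2.0 kcal/mol, and the lower value belongs to the methyl member.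

On paper, the methyl member's reaction forwards and the nitro member's backwards add up to an exchange, whose energy is the methyl member's reaction energy less the nitro member's.

Between the gas phase and the conductor-like model of acetonitrile the shifts in reaction energy are +5.5 kcal/mol for the nitro member, +3.1 kcal/mol for the methyl member; the difference was +0.4 kcal/mol and becomes -2.0 kcal/mol: a change of 2.4 kcal/mol.

From 353 reactions of this class 286 pairs were formed and counted: the median shift of a reaction energy is 3.9 kcal/mol in size, the median change of a difference 0.7 kcal/mol; eight in ten differences change by 1.4 kcal/mol or less; 195 pairs can be ranked in the gas phase, and in the conductor-like model of acetonitrile the ranking is unchanged in 161, reversed in none and lost, as too close, in 34; this pair was itself counted.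

For a pair of the class that was not counted, the difference in the gas phase is kept as the estimate in the conductor-like model of acetonitrile, with 1.4 kcal/mol either way covering eight cases out of ten; the ranking is kept in 161 of 195 ranked pairs; one reaction energy alone shifts by 3.9 kcal/mol in the median, at least double the 0.7 kcal/mol of a difference; the accuracy of the continuum model is not what these counts test.

The rule, applied to this pair, misses by 2.4 kcal/mol, outside the 1.4 kcal/mol allowed; and a ranking is possible in the conductor-like model of acetonitrile (the methyl member lower) but not in the gas phase.

How often such an estimate holds was counted on some computed cases of the class; for further cases it may hold less often.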